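Right, the structures. The step as drawn: `[N-:1]=[N+:9]=[O:6].COC(=O)C[C:2]#[CH:5]>>COC(=O)C[c:2]1[n:1][n:9][o:6][cH:5]1`. I start with the alkyne, `COC(=O)C[C:2]#[CH:5]`. C5 carries only a hydrogen. C2 carries a methylene, and that methylene carries the methyl ester group. So the ester sits one carbon away from C2 and takes no part in any drawn bond change. Now the other partner, `[N-:1]=[N+:9]=[O:6]`. Three atoms in a row: N1 with the formal negative charge, N9 in the centre with the formal positive charge, O6 at the other end. Both links are drawn double. As drawn, from left to right, this step is a 1,3-dipolar cycloaddition of nitrous oxide to an alkyne.

I compare the two sides atom by atom. Two bonds form: O6-C5 and N1-C2. O6 goes to the carbon with the hydrogen, and N1 goes to the carbon with the ester arm. In `COC(=O)C[c:2]1[n:1][n:9][o:6][cH:5]1` I count the ring: C2, N1, N9, O6, C5, five atoms. The ester arm stays on C2, and the hydrogen stays on C5. O6 stays joined to N9, N9 to N1, and C5 to C2, so nothing is drawn as breaking. C5-C2 is drawn triple in the alkyne.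

Now I want numbers, and I fix the terms for them. Unless the sentence names something else, read every energy as electronic energy at B3LYP-D3(BJ)/def2-SVP in the gas phase and every barrier as measured from the complex of the two partners. Bond orders are Wiberg bond orders in the IAO basis and charges are IAO charges.

I walk the path from the reactant end. I look at O6 and C5, and at N1 and C2. Once 26% of the stretch of the path in which the bonds change lies behind, the electronic energy at B3LYP-D3(BJ)/def2-SVP in the gas phase has come to 26.3 kcal/mol above the complex of the two partners; O6-C5 measures 2.18 Å (bond order 0.22), N1-C2 measures 2.13 Å (0.27).

Where does the transition state lie? The transition state is reached at 33% of the stretch of the path in which the bonds change. How high does it stand? The calculation gives a 27.0 kcal/mol barrier in electronic energy above the complex of the two partners at B3LYP-D3(BJ)/def2-SVP in the gas phase. Right beside it sits a 31.1 kcal/mol barrier in electronic energy above the complex of the two partners at ωB97M-V/def2-TZVP//B3LYP-D3(BJ)/def2-SVP in the gas phase. Is this transition state early or late? Early or late is judged here by the bond orders: on average the two forming bonds have come 27% of their way at the transition state (early under 40%, late over 60%), which makes it early; the place on the way, in per cent of the stretch, is a second measure. For my notes, along the path the bonds change in one stage.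

How far have O6-C5 and N1-C2 come near the close of the stretch? Once 95% of the stretch of the path in which the bonds change lies behind, the electronic energy at B3LYP-D3(BJ)/def2-SVP in the gas phase has come to 30.1 kcal/mol below the complex of the two partners; O6-C5 measures 1.44 Å (bond order 1.07), N1-C2 measures 1.45 Å (1.15). The path goes on beyond the point at 95% of that stretch: the energy there is still 11.7 kcal/mol above the minimum at the product end of the path. The step carries a reaction energy that comes to -41.8 kcal/mol in electronic energy between the minima at the two ends of the path at B3LYP-D3(BJ)/def2-SVP in the gas phase.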